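Which bonds have to be made and broken in `[N-:1]=[N+:6]=[O:2].COB(OC)/[CH:9]=[CH:7]/C>>COB(OC)[C@H:9]1[N:1]=[N:6][O:2][C@@H:7]1C`?

The step drawn here, read from left to right, is a 1,3-dipolar cycloaddition of nitrous oxide to an alkene.

Two bonds have to be made, O2-C7 and N1-C9, and neither exists on the left. No bond is lost outright. O2-N6 drops to a single bond, and C7-C9 drops to a single bond.

Take the left side one molecule at a time. The first is a chain of three atoms, with double bonds along it as drawn: N1 at one end with a formal negative charge, N6 in the middle with a formal positive charge, and O2 at the other end. The second is an alkene whose double bond joins C9 and C7, each carrying one hydrogen, with the two substituents drawn trans. C9 bears a boron atom, and that boron carries two methoxy groups. C7 bears a methyl group.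

The right side is a single molecule built on a ring of five atoms, running C9, N1, N6, O2, C7 and back to C9. In that ring N1 and N6 are joined by a double bond, and the drawing has no formal charges. C9 and C7 are each drawn as a stereocentre.

By reaction energy is meant the difference between the separate, relaxed molecules of the two sides; electronic energies in the gas phase are used throughout; the two levels differ in how the energy is computed, not in the structures: the geometries are those of B3LYP-D3(BJ)/def2-SVP.

This step's reaction energy is -7.4 kcal/mol at B3LYP-D3(BJ)/def2-SVP and -3.0 kcal/mol at B3LYP-D3(BJ)/def2-TZVP, a shift of +4.4 kcal/mol.

For this class (284 counted steps), the shift has its median at +4.0 kcal/mol; +3.4 kcal/mol to +4.7 kcal/mol holds eight of ten; this step, one of those counted, lies inside that span.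

With a further step of this class in hand, the estimate of the reaction energy at B3LYP-D3(BJ)/def2-TZVP is the value at B3LYP-D3(BJ)/def2-SVP plus 4.0 kcal/mol, give or take 0.7 kcal/mol, as far as that span reaches from the median; such a margin covers the move from one level to the other and says nothing of the error left at the second.

This step by the rule: -7.4 kcal/mol plus 4.0 kcal/mol comes to -3.4 kcal/mol; the calculation at B3LYP-D3(BJ)/def2-TZVP has -3.0 kcal/mol; the two values lie 0.4 kcal/mol apart, inside the margin; the rule aside, 4.4 kcal/mol separates the value at B3LYP-D3(BJ)/def2-SVP from the value at B3LYP-D3(BJ)/def2-TZVP.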